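A: The bonds to make and break stand in `CCO[C:4](=[CH2:1])[CH2:8][O:9][C:7](C)=[S:2]>>CCO[C:4]([CH2:1][S:2][C:7](C)=[O:9])=[CH2:8]`: S2-C1 forms, O9-C8 breaks. As drawn, from left to right, this step is a [3,3] rearrangement of an O-allylic thiono compound to the S-allylic thiolo compound, drawn as one step.

B: What else changes in the drawing?

A: C7-O9 rises to a double bond and S2-C7 drops to a single bond. C8-C4 gains double-bond character and C4-C1 drops to a single bond. The reacting atoms form a ring of six atoms, a chair at the saddle point.

B: How high is that saddle point? And how does the figure move with the kind of energy, the level and the medium?

A: The convention comes before any figure: unless something else is named, barriers are counted from the reactant at its lowest located minimum and given in electronic energy, in the gas phase, at ωB97M-V/def2-TZVP//B3LYP-D3(BJ)/def2-SVP. The calculation finds a barrier that comes to 40.2 kcal/mol in electronic energy above the reactant at its lowest located minimum at ωB97M-V/def2-TZVP//B3LYP-D3(BJ)/def2-SVP in the gas phase.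

B: Now go through the kinds of energy, beginning with the vibrations.

A: With zero-point energy included, the step has a barrier that comes to 38.5 kcal/mol in electronic energy with zero-point energy above the reactant at its lowest located minimum at ωB97M-V/def2-TZVP//B3LYP-D3(BJ)/def2-SVP in the gas phase. Enthalpy brings a barrier that comes to 38.2 kcal/mol in enthalpy above the reactant at its lowest located minimum at ωB97M-V/def2-TZVP//B3LYP-D3(BJ)/def2-SVP in the gas phase. Free energy brings a barrier that comes to 39.4 kcal/mol in free energy (harmonic, 1 atm) above the reactant at its lowest located minimum at ωB97M-V/def2-TZVP//B3LYP-D3(BJ)/def2-SVP in the gas phase.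

B: What is the treatment of low modes after Grimme?

A: Each vibration's entropy is placed between that of a harmonic oscillator and that of a free rotor, nearer the rotor the softer the vibration, while zero-point energy and enthalpy stay harmonic. That treatment yields a barrier that comes to 39.1 kcal/mol in free energy (low modes after Grimme, 1 atm) above the reactant at its lowest located minimum at ωB97M-V/def2-TZVP//B3LYP-D3(BJ)/def2-SVP in the gas phase.

B: And the standard state?

A: The other standard state carries a barrier that comes to 39.4 kcal/mol in free energy (harmonic, 1 M) above the reactant at its lowest located minimum at ωB97M-V/def2-TZVP//B3LYP-D3(BJ)/def2-SVP in the gas phase. With the low modes treated as before, it carries a barrier that comes to 39.1 kcal/mol in free energy (low modes after Grimme, 1 M) above the reactant at its lowest located minimum at ωB97M-V/def2-TZVP//B3LYP-D3(BJ)/def2-SVP in the gas phase.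

B: What happens on the same geometries with other levels?

A: Side by side, with the saddle point and the minima on both sides kept as optimised at B3LYP-D3(BJ)/def2-SVP, the barrier in electronic energy above the reactant at its lowest located minimum in the gas phase comes to 33.5 kcal/mol at B3LYP-D3(BJ)/def2-SVP, 36.1 kcal/mol at PBE0-D3(BJ)/def2-TZVP, 41.5 kcal/mol at ωB97X-D/def2-SVP and 40.2 kcal/mol at ωB97M-V/def2-TZVP.

B: And measured from the geometry's own level?

A: In the calculation, set against B3LYP-D3(BJ)/def2-SVP, PBE0-D3(BJ)/def2-TZVP//B3LYP-D3(BJ)/def2-SVP raises the barrier, counted from the reactant at its lowest located minimum, by 2.6 kcal/mol; both barriers are in electronic energy in the gas phase. Next, set against B3LYP-D3(BJ)/def2-SVP, ωB97X-D/def2-SVP//B3LYP-D3(BJ)/def2-SVP raises the barrier, counted from the reactant at its lowest located minimum, by 8.0 kcal/mol; both barriers are in electronic energy in the gas phase.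

B: Solvent, last of all?

A: Computed with continuum models, the barrier, counted from the reactant at its lowest located minimum, falls by 1.5 kcal/mol on the way from the gas phase into a conductor-like polarizable continuum model of toluene, at B3LYP-D3(BJ)/def2-SVP, in electronic energy. Next, the barrier, counted from the reactant at its lowest located minimum, moves by 0.6 kcal/mol on the way from the gas phase into the SMD (solvation model based on density) continuum model of toluene, at B3LYP-D3(BJ)/def2-SVP, in electronic energy: the two values count as about the same. For the other solvent, the barrier, counted from the reactant at its lowest located minimum, falls by 2.8 kcal/mol on the way from the gas phase into a conductor-like polarizable continuum model of acetonitrile, at B3LYP-D3(BJ)/def2-SVP, in electronic energy. Then, the barrier, counted from the reactant at its lowest located minimum, falls by 2.1 kcal/mol on the way from the gas phase into the SMD (solvation model based on density) continuum model of acetonitrile, at B3LYP-D3(BJ)/def2-SVP, in electronic energy.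

B: Where does the step lead?

A: The step has a reaction energy that comes to -9.9 kcal/mol in electronic energy between the minima at the two ends of the path at B3LYP-D3(BJ)/def2-SVP in the gas phase. It also has a reaction energy that comes to -11.1 kcal/mol in electronic energy between the minima at the two ends of the path at ωB97M-V/def2-TZVP//B3LYP-D3(BJ)/def2-SVP in the gas phase.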